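How far along its path does the saddle point of this step lie, and how does that place it among the steps of its class?

The reaction as drawn is `Fc1cccc([C@H:4]2O[CH2:7][CH:8]=[CH:6]2)c1>>Fc1cccc(-[c:4]2o[cH:7][cH:8][cH:6]2)c1.[H][H]`. The reactant `Fc1cccc([C@@H:4]2[CH:6]=[CH:8][CH2:7]O2)c1` is a dihydrofuran: a five-membered ring of four carbons and one oxygen, with one carbon-carbon double bond. C4 stands next to the ring oxygen and bears H4 and a phenyl ring, whose fluorine stands meta to the bond to C4. C7 stands on the other side of the ring oxygen and bears H7 and a second hydrogen. C6 is bonded to C4, C8 is bonded to C7, and C6 and C8 each carry one hydrogen and share the double bond. The products are `Fc1cccc(-[c:4]2[cH:6][cH:8][cH:7]o2)c1`, a furan with the fluorophenyl group on C4, and dihydrogen, `[H][H]`.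

The step drawn here, read from left to right, is a loss of dihydrogen from a five-membered ring (a 1,4-elimination across the ring).

The two hydrogens that leave are H4 on C4 and H7 on C7, one from each carbon joined to the ring oxygen. H4-C4 breaks and C7-H7 breaks. H4-H7 forms, so the two atoms depart as one molecule. Two bonds break and one forms. Within the ring, C4-C6 rises to a double bond, C8-C7 rises to a double bond, and C6-C8 drops to a single bond, as the furan shows when it is drawn with alternating bonds. The ring oxygen keeps both its carbon neighbours, and the product ring is again five-membered. C4 goes from four neighbours to three: the phenyl ring, the ring oxygen and C6. The reactant is drawn with a defined configuration at C4, and the product has none there. C7 keeps its second hydrogen, and C6 and C8 keep theirs. The phenyl ring and its fluorine stay as drawn. The three bonds that form or break, H4-H7, H4-C4 and C7-H7, all involve H4 or H7.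

Energies are electronic, at B3LYP-D3(BJ)/def2-SVP in the gas phase, counted from the minimum at the reactant end of the path; how far a bond has come means the share made of its change in Wiberg bond order between the path's two ends. 48.3 kcal/mol is the barrier, +6.1 kcal/mol the reaction energy. The saddle point has H4-H7 at 1.07 Å (bond order 0.40), H4-C4 at 1.52 Å (bond order 0.45) and C7-H7 at 1.46 Å (bond order 0.49). On the mean the three forming and breaking bonds have come 46% of their way at the saddle point; the 128 steps of its class computed alike show a median of 47%, eight of ten between 45% and 55%: this step lies at the lower edge of that span. Halved at the median of their reaction energies, +10.1 kcal/mol, these steps show a median of 45% at the saddle points of the less uphill half and of 48% in the other half: in this class the bonds have come less far at the saddle points of the less uphill steps; this step is of the less uphill half. Its class beside two others computed alike, in the order of their median reaction energies; each gives that median and the median of how far the bonds have come at the saddle points: 123 steps of the kind a 1,3-dipolar cycloaddition of an azomethine ylide to an alkyne: -67.2 kcal/mol, 21%; 32 steps of the kind a cycloreversion of a primary ozonide to a carbonyl oxide and a carbonyl compound: -10.1 kcal/mol, 54%; this step's own class, 128 steps: +10.1 kcal/mol, 47%.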